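Student: Which bonds change when `CC#N` and `NC(=O)O` combine to `C/C(O)=N/C(N)=O`, and how high is the barrier?

Tutor: Look at what sits on the reacting atoms. In `C[C:4]#[N:1]` the carbon C4 bears a methyl group and is triply bonded to the nitrogen N1, which has nothing else attached. In `N[C:3](=O)[OH:7]` the carbon C3 bears an amino group, a doubly bonded oxygen and the hydroxyl oxygen O7. In the product `C/[C:4](=[N:1]/[C:3](N)=O)[OH:7]` the hydroxyl group stands on C4, and N1 is bonded to C3, which keeps its amino group and its carbonyl oxygen. Two bonds are new and one is gone. N1-C3 forms. C4-O7 forms. C3-O7 breaks. The triple bond C4-N1 drops to a double bond. The four atoms C4, N1, C3 and O7 make up a four-membered ring at the saddle point, and the hydrogen stays on O7 on both sides.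

Before any number, here is how a forecaster who saw only the structures thought about it. The forecaster reasoned that the cost would come from bending the linear nitrile and partly breaking its triple bond. It reasoned that the hydroxyl oxygen would also have to be pulled off a carbon conjugated with its carbonyl and amino groups. The forecaster argued that the amino group would make this carbon a poor acceptor for a weakly nucleophilic nitrile nitrogen. The forecaster thought that the methyl group would give little help. On the geometry, the forecaster expected the nitrogen to bond to the acyl carbon while the carbon-oxygen bond was still little loosened, because it judged that breaking this bond with no partner attached would cost even more. The new nitrogen-carbon bond should then be rather short at the saddle point, and the forecaster pictured the breaking bond as stretched but not broken.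

Now the ring itself. The calculation gives an N1-C3 distance of 1.91 Å at the transition state. On this forming bond: the forecast of 1.60 Å for N1-C3 came out 0.31 Å too short. For the two bonds to oxygen, C4-O7 at the transition state, 1.76 Å, and C3-O7, 1.79 Å, are about the same. On the breaking bond: the blind forecast of 1.80 Å for C3-O7 at the transition state came out 0.01 Å too long, which counts as a hit.

Lengths of different kinds of bond are awkward to set side by side, and bond orders help here. A word on definitions: charges are IAO charges and bond orders are Wiberg bond orders in the IAO basis, at B3LYP-D3(BJ)/def2-SVP on the data set's geometries. On how far each has changed: N1-C3 has made 35% of its change in bond order at the transition state, and C3-O7 has made 56% of its change in bond order. On these two bonds: the blind forecast that N1-C3 would be further along than C3-O7 at the transition state does not hold: at the transition state, C3-O7 is further along than N1-C3. The second forming bond completes the ring: C4-O7 has made 40% of its change in bond order at the transition state. The nitrile bond inside the ring shows a bond order of 2.30 for C4-N1. Over the ring as a whole, the three forming and breaking bonds have made 44% of their change in bond order on average, and this is a central transition state.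

How is the charge spread over the four atoms? The calculation finds C3 with a charge of 0.58 e at the transition state and O7 with a charge of -0.55 e. On the nitrile side it finds C4 with a charge of 0.28 e and N1 with a charge of -0.36 e.

That leaves your second question, and it needs a convention: what follows is electronic energy at B3LYP-D3/TZVP in the gas phase wherever nothing else is named, with each barrier counted from the separate reactants, each as the data set optimised it on its own. Bond orders and charges are ours, at B3LYP-D3(BJ)/def2-SVP on the geometries of the RGD1 data set; the energies are that set's own, at B3LYP-D3/TZVP; the set assigned the saddle point to this reaction with a trained classifier, and it reports no path followed from it at a DFT level. For the climb the calculation gives a barrier of 55.5 kcal/mol in electronic energy at B3LYP-D3/TZVP in the gas phase (above the separate reactants, each as the data set optimised it on its own). On this height: the blind forecast of 42.0 kcal/mol for the barrier in electronic energy at B3LYP-D3/TZVP in the gas phase (above the separate reactants, each as the data set optimised it on its own) came out 13.5 kcal/mol too low. Comparing the two sides, the calculation gives a -21.4 kcal/mol reaction energy in electronic energy at B3LYP-D3/TZVP in the gas phase (between the molecules of the two sides, each as the data set optimised it on its own). For the way back the calculation gives a reverse barrier in electronic energy at B3LYP-D3/TZVP in the gas phase (above the product as the data set optimised it on its own) that comes to 76.8 kcal/mol.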